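Here is the drawing: `CNC(=O)/[CH:3]=[CH:7]\[CH:5]=[CH:2]/[CH:9]=[CH2:1]>>CNC(=O)[C@@H:3]1[CH2:1][CH:9]=[CH:2][CH:5]=[CH:7]1`. The chain runs C1, C9, C2, C5, C7, C3, which makes six carbons and three double bonds. C1 is a bare methylene end. C3 carries an amide group through its carbonyl carbon, and the amide nitrogen bears a methyl group. C7, the neighbour of C3 in the chain, carries hydrogen and no group. The two chain ends, C1 and C3, are the atoms that must join.

The step drawn here, read from left to right, is a 6 pi electrocyclic ring closure. C1-C3 forms, so a ring of six carbons closes. C9-C2 and C5-C7 rise to double bonds, while C1-C9, C2-C5 and C7-C3 drop to single bonds. The amide group stays on C3, now a ring carbon.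

What should the amide do to the energies? The forecaster started from the bare triene. It reasoned that the amide would polarize the two ends of the chain. It expected that to take a little off the barrier of the bare triene. The forecaster reasoned that the carbonyl would lose its conjugation on going to the ring, and it expected slightly less energy to be released than from the bare triene.

The path at hand runs through the transition state in which the amide carbonyl group is s-trans to the reacting C7-C3 double bond. How high is the climb? Unless something else is named, an energy here is an electronic energy at ωB97M-V/def2-TZVP on geometries from B3LYP-D3(BJ)/def2-SVP in the gas phase, and a barrier is counted from the reactant at its lowest located minimum. For this ring closure the calculation arrives at a barrier in electronic energy above the reactant at its lowest located minimum at ωB97M-V/def2-TZVP//B3LYP-D3(BJ)/def2-SVP in the gas phase that comes to 30.1 kcal/mol. The blind forecast of 27.0 kcal/mol for the barrier in electronic energy above the reactant at its lowest located minimum at ωB97M-V/def2-TZVP//B3LYP-D3(BJ)/def2-SVP in the gas phase lies 3.1 kcal/mol under the calculated value.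

Now the same structures at other levels. Keeping the structures of the saddle point and of the minima on both sides as B3LYP-D3(BJ)/def2-SVP gave them, the barrier in electronic energy above the reactant at its lowest located minimum in the gas phase is 29.2 kcal/mol at B3LYP-D3(BJ)/def2-SVP, 28.9 kcal/mol at B3LYP-D3(BJ)/6-31G(d), 27.9 kcal/mol at PBE0-D3(BJ)/def2-TZVP and 30.1 kcal/mol at ωB97M-V/def2-TZVP. Two comparisons start from the level that made the geometries. For the first, set against B3LYP-D3(BJ)/def2-SVP, B3LYP-D3(BJ)/6-31G(d)//B3LYP-D3(BJ)/def2-SVP moves the barrier, counted from the reactant at its lowest located minimum, by 0.3 kcal/mol, which counts as about the same, both in electronic energy in the gas phase. For the second, set against B3LYP-D3(BJ)/def2-SVP, PBE0-D3(BJ)/def2-TZVP//B3LYP-D3(BJ)/def2-SVP lowers the barrier, counted from the reactant at its lowest located minimum, by 1.3 kcal/mol, both in electronic energy in the gas phase.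

That leaves the product side of the step. The closure comes with a reaction energy of -27.1 kcal/mol in electronic energy between the minima at the two ends of the path at ωB97M-V/def2-TZVP//B3LYP-D3(BJ)/def2-SVP in the gas phase. Next stands a reaction energy of -24.4 kcal/mol in electronic energy between the minima at the two ends of the path at B3LYP-D3(BJ)/def2-SVP in the gas phase. The step also has a reaction energy of -20.2 kcal/mol in electronic energy between the separate, relaxed molecules of the two sides at ωB97M-V/def2-TZVP//B3LYP-D3(BJ)/def2-SVP in the gas phase. The blind forecast of -15.0 kcal/mol for the reaction energy in electronic energy between the separate, relaxed molecules of the two sides at ωB97M-V/def2-TZVP//B3LYP-D3(BJ)/def2-SVP in the gas phase lies 5.2 kcal/mol over the calculated value.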